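`C[C:2](=O)[O:5]/[CH:4]=[C:1](/c1ccccn1)[C:6](C)=[O:3]`

We start from what both reactions share. Each molecule has an acetyl group on O5, attached through its carbon C2. O5 sits on C4, C4 is double-bonded to C1, and C1 carries C6, a carbonyl carbon that also bears a methyl group and has O3 as its oxygen. Here is the 2-pyridyl member: `C[C:2](=O)[O:5]/[CH:4]=[C:1](/c1ccccn1)[C:6](C)=[O:3]>>C[C:2](=O)[O:3]/[C:6](C)=[C:1](/c1ccccn1)[CH:4]=[O:5]`. And here is the isobutyl member: `CC(C)C/[C:1](=[CH:4]/[O:5][C:2](C)=O)[C:6](C)=[O:3]>>CC(C)C/[C:1]([CH:4]=[O:5])=[C:6](\C)[O:3][C:2](C)=O`.

Reading across the arrow, we see the acetyl group walk from O5 to O3. O3-C2 forms and O5-C2 breaks in the same step. Along the chain, C4-O5 rises to a double bond, C1-C4 drops to a single bond, C6-C1 rises to a double bond and O3-C6 drops to a single bond.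

The one thing we have changed is the group on C1: a 2-pyridyl ring in one member, an isobutyl group in the other. As drawn, C1 gains and loses no bond of its own. It stays attached to that group, to C4 and to C6, and its bonds to C4 and C6 change order. From C1 we reach the acetyl carbon C2 through C4 and O5 on one side, and through C6 and O3 on the other.

What, then, does a change at C1 do to the barrier? And what do we find at C2, where a bond actually forms and a bond actually breaks?

Let us put energies on the board. Unless something else is named, an energy here is an electronic energy at ωB97M-V/def2-TZVP on geometries from B3LYP-D3(BJ)/def2-SVP in the gas phase, and a barrier is counted from the reactant at its lowest located minimum. Setting the two reactions side by side, from the isobutyl member to the 2-pyridyl member the barrier in electronic energy above the reactant at its lowest located minimum at ωB97M-V/def2-TZVP//B3LYP-D3(BJ)/def2-SVP in the gas phase goes down by 2.6 kcal/mol, from 18.6 kcal/mol to 16.0 kcal/mol.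

Now we look at the saddle point of each member, starting with the two bonds at the acetyl carbon. At C2, O3-C2 at the transition state of the 2-pyridyl member, 1.74 Å, and O5-C2, 1.76 Å, are about the same. On the isobutyl side, O3-C2 at the transition state of the isobutyl member, 1.72 Å, and O5-C2, 1.74 Å, are about the same.

How far has each bond changed? Bond orders are Wiberg bond orders in the IAO basis, at B3LYP-D3(BJ)/def2-SVP. Across the pair, the two members are about the same in the O3-C2 distance, the O5-C2 distance, the share of its change in bond order that O3-C2 has made and the share of its change in bond order that O5-C2 has made, all at the transition state. As for the place of the saddle point along the path, the transition state is central in both members.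

Where does each step end? Each product has the acetyl group on O3 and a formyl carbon at C4. The reaction energy in electronic energy between the separate, relaxed molecules of the two sides at ωB97M-V/def2-TZVP//B3LYP-D3(BJ)/def2-SVP in the gas phase for the 2-pyridyl member, 1.7 kcal/mol, is lower than that for the isobutyl member, 3.5 kcal/mol.

We close with one further pair of barriers on the board. The barrier in electronic energy above the reactant at its lowest located minimum at B3LYP-D3(BJ)/def2-SVP in the gas phase for the isobutyl member, 16.6 kcal/mol, is higher than that for the 2-pyridyl member, 15.4 kcal/mol.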